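`C1C[N+:9]([O-:3])=[CH:8]C1.FC[C:5]#[CH:4]`

Where do I start with this nitrone and this alkyne, and how far apart do the two sides of the step stand?

Start with the ring of five atoms in which the bonds change, O3, N9, C8, C5 and C4, in the reaction as drawn: `C1C[N+:9]([O-:3])=[CH:8]C1.FC[C:5]#[CH:4]>>FC[C:5]1=[CH:4][O:3][N:9]2CCC[C@H:8]21`. The step drawn here, read from left to right, is a 1,3-dipolar cycloaddition of a nitrone to an alkyne.

The nitrone `[O-:3][N+:9]1=[CH:8]CCC1` is a five-membered ring of one nitrogen and four carbons. In it, C8 is double-bonded to N9, and O3 is single-bonded to N9; N9 carries a formal positive charge and O3 a formal negative one. The alkyne `[CH:4]#[C:5]CF` has C5 triple-bonded to C4, with a hydrogen on C4 and a fluoromethyl group on C5.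

On the product side stands one molecule, `FC[C:5]1=[CH:4][O:3][N:9]2CCC[C@@H:8]12`, made of two five-membered rings that share one bond. Two new bonds join the starting molecules: C8-C5 forms between the nitrone carbon and the alkyne carbon with the fluoromethyl group, and O3-C4 forms between the oxygen and the alkyne carbon with the hydrogen. No pair of labelled atoms comes apart. C8-N9 drops to a single bond, and C5-C4 drops to a double bond. The formal charges on N9 and O3 are absent from the drawn product, and C8 is drawn as a stereocentre there.

Everything here is at B3LYP-D3(BJ)/def2-SVP in the gas phase, the geometries and harmonic frequencies too; both reaction energies are taken between the separate, relaxed molecules of the two sides, the reactant side's energy being taken off the product side's; in this class two molecules become one; each species counts as an ideal gas at 1 atm, 298.15 K. This step has an electronic reaction energy of -53.7 kcal/mol; in free energy it stands at -36.3 kcal/mol: a correction of +17.4 kcal/mol. Two molecules end as one, so free motion has turned into vibration: the entropy term alone comes to +14.3 kcal/mol; beside the entropy term stands +3.1 kcal/mol of zero-point energy and thermal enthalpy. Class aside, over 22,021 computed steps in which two molecules become one, none larger than 28 non-hydrogen atoms, the median correction is +18.1 kcal/mol, four in five from +16.1 kcal/mol to +19.7 kcal/mol; without a class to go by, the estimate is the electronic reaction energy plus 18.1 kcal/mol, give or take 2.0 kcal/mol. That margin comes from the classes counted, most of them cycloadditions, and does not hold for every class: many steps that join two molecules add only about 15 kcal/mol. Narrowed to this class (422 counted steps) the median correction is +16.9 kcal/mol and four in five fall between +15.4 kcal/mol and +18.3 kcal/mol; this step lies inside that range. The reaction energy in free energy of a further step of this class is estimated by its electronic reaction energy plus 16.9 kcal/mol, the margin being 1.5 kcal/mol, that range's farthest reach from its median; the margins told here describe the correction's spread, not the reaction energy's accuracy. For this step the coarser estimate is -35.6 kcal/mol, the computed value -36.3 kcal/mol: 0.7 kcal/mol away, inside the coarser rule's margin of 2.0 kcal/mol. Worked with the class's median, -53.7 kcal/mol plus 16.9 kcal/mol comes to -36.8 kcal/mol, 0.5 kcal/mol from the computed -36.3 kcal/mol, inside the class's margin of 1.5 kcal/mol; of the two the class's rule lands nearer.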